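The question is how high the barrier of the step `[CH:6]#[N+:7][NH-:5].C/[CH:8]=[CH:2]/C1OCCO1>>C[C@H:8]1[CH:6]=[N:7][NH:5][C@@H:2]1C1OCCO1` stands, and how that number depends on the kind of energy and on the starting point of the count. In the first molecule, C6 carries one hydrogen and a triple bond to N7, N7 bears the formal positive charge, and N5 bears one hydrogen and the formal negative charge. In the second molecule, C8 carries a methyl group and C2 a cyclic acetal, a five-membered ring with two oxygen atoms, and these two groups stand trans on the double bond C8-C2. The new bonds C6-C8 and N5-C2 close a five-membered ring, C8-C2 drops to a single bond, and C6-N7 is drawn as a double bond in the product.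

The step drawn here, read from left to right, is a 1,3-dipolar cycloaddition of a nitrile imine to an alkene.

The forecaster reasoned that the cost would lie mostly in bending the linear dipole and distorting the alkene. It reasoned that substitution at both ends of the alkene would push the barrier above that of an unsubstituted alkene. The forecaster thought the methyl and acetal groups too weak as electronic perturbers to narrow the frontier gap. For the overall energy, the forecaster argued that trading two pi bonds for two sigma bonds would release energy. It expected the energy-rich dipole to add to that gain. It expected alkyl substitution on the alkene to trim the gain slightly.

Here the level is ωB97M-V/def2-TZVP//B3LYP-D3(BJ)/def2-SVP in the gas phase, energies are told in electronic energy and a barrier is measured from the separated molecules, save where something else is named. The calculation arrives at a barrier that comes to 7.8 kcal/mol above the separated molecules, in electronic energy at ωB97M-V/def2-TZVP//B3LYP-D3(BJ)/def2-SVP in the gas phase. As for the height of this climb, the blind forecast of 15.5 kcal/mol for the barrier in electronic energy above the separated molecules at ωB97M-V/def2-TZVP//B3LYP-D3(BJ)/def2-SVP in the gas phase turned out 7.7 kcal/mol too high.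

Now the kinds of energy, one after another. With zero-point energy the count stands at a barrier that comes to 9.1 kcal/mol above the separated molecules, in electronic energy with zero-point energy at ωB97M-V/def2-TZVP//B3LYP-D3(BJ)/def2-SVP in the gas phase. The enthalpy of activation is the enthalpy difference between the transition state and the starting point, which adds thermal energy to the electronic and zero-point terms. That quantity comes out as a barrier that comes to 8.4 kcal/mol above the separated molecules, in enthalpy at ωB97M-V/def2-TZVP//B3LYP-D3(BJ)/def2-SVP in the gas phase. Free energy comes next, and its harmonic form yields a barrier that comes to 20.7 kcal/mol above the separated molecules, in free energy (harmonic, 1 atm) at ωB97M-V/def2-TZVP//B3LYP-D3(BJ)/def2-SVP in the gas phase. A separate treatment of the low modes brings a barrier that comes to 21.2 kcal/mol above the separated molecules, in free energy (low modes after Grimme, 1 atm) at ωB97M-V/def2-TZVP//B3LYP-D3(BJ)/def2-SVP in the gas phase. The standard state is the last variable, and it leads to a barrier that comes to 18.8 kcal/mol above the separated molecules, in free energy (harmonic, 1 M) at ωB97M-V/def2-TZVP//B3LYP-D3(BJ)/def2-SVP in the gas phase. Its low-mode counterpart is a barrier that comes to 19.3 kcal/mol above the separated molecules, in free energy (low modes after Grimme, 1 M) at ωB97M-V/def2-TZVP//B3LYP-D3(BJ)/def2-SVP in the gas phase.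

All of these counts begin at the separated molecules. The second zero is the complex of the two partners, and there the saddle point stands at a barrier that comes to 14.6 kcal/mol above the complex of the two partners, in electronic energy at ωB97M-V/def2-TZVP//B3LYP-D3(BJ)/def2-SVP in the gas phase. From the same zero, the low-mode treatment shows a barrier that comes to 16.1 kcal/mol above the complex of the two partners, in free energy (low modes after Grimme, 1 atm) at ωB97M-V/def2-TZVP//B3LYP-D3(BJ)/def2-SVP in the gas phase.

The path ends with a reaction energy that comes to -63.2 kcal/mol between the minima at the two ends of the path, in electronic energy at ωB97M-V/def2-TZVP//B3LYP-D3(BJ)/def2-SVP in the gas phase. It also carries a reaction energy that comes to -55.0 kcal/mol between the minima at the two ends of the path, in electronic energy at B3LYP-D3(BJ)/def2-SVP in the gas phase. The reaction has a reaction energy that comes to -70.0 kcal/mol between the separate, relaxed molecules of the two sides, in electronic energy at ωB97M-V/def2-TZVP//B3LYP-D3(BJ)/def2-SVP in the gas phase. The blind forecast of -55.0 kcal/mol for the reaction energy in electronic energy between the separate, relaxed molecules of the two sides at ωB97M-V/def2-TZVP//B3LYP-D3(BJ)/def2-SVP in the gas phase turned out 15.0 kcal/mol too high.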